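Notes to self on the fork from `C[C:9]([CH3:8])([OH:3])[C:2](C)(C)[CH:4]=O`. Reading the drawing: C9 carries the hydroxyl oxygen O3 and two methyl groups, one of them C8. Its neighbour C2 carries two methyl groups and the aldehyde carbon C4. So C4 sits three bonds away from both O3 and C8, and either of these, with C9, C2 and C4, makes up four atoms in a ring.

The two channels share a core. In both, C2-C4 breaks and C9-C2 rises to a double bond. What differs is the group on C9 that is handed to C4. In channel 2, written `C[C:9](O)([CH3:8])[C:2](C)(C)[CH:4]=O>>C[C:9](O)=[C:2](C)C.O=[CH:4][CH3:8]`, C9-C8 breaks and C8-C4 forms, giving `CC(C)=C(C)O` and `CC=O`. In channel 1, written `C[C:9](C)([OH:3])[C:2](C)(C)[CH:4]=O>>C[C:9](C)=[C:2](C)C.O=[CH:4][OH:3]`, C9-O3 breaks and C4-O3 forms, giving `CC(C)=C(C)C` and `O=CO`.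

What would one say from the structures alone? The forecaster reasoned that an oxygen lone pair could begin to donate into the carbonyl carbon while the bond from oxygen to C9 was little weakened. The forecaster argued that a methyl group has no lone pair, so that its shift would need an electronically poor three-centre arrangement at C8. It also thought that an acid plus a fully substituted alkene should be the better product side, and that an enol would give a weaker driving force. The forecaster expected that channel 1 would have the lower barrier by a wide margin.

Conventions before any energy: what follows is electronic energy at B3LYP-D3/TZVP in the gas phase wherever nothing else is named, with each barrier counted from the reactant as the data set optimised it on its own. The energies are the RGD1 data set's own, at B3LYP-D3/TZVP; the set assigned each saddle point to its reaction with a trained classifier and reports no path followed from any of them at a DFT level; bond orders and charges are ours, at B3LYP-D3(BJ)/def2-SVP on the data set's geometries. On which barrier lies below the other: the blind forecast that channel 1 would have the lower barrier holds: the barrier in electronic energy at B3LYP-D3/TZVP in the gas phase (above the reactant as the data set optimised it on its own) on channel 1, 49.1 kcal/mol, is lower than that on channel 2, 69.1 kcal/mol. For the size of the difference, the blind forecast of 20.0 kcal/mol for the gap by which channel 1 would lie below the other, both barriers taken in electronic energy at B3LYP-D3/TZVP in the gas phase (above the reactant as the data set optimised it on its own), came out exactly right, which counts as a hit.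

Now each saddle point, channel 2 to begin with. Its four-membered ring of reacting atoms has lengths of 1.97 Å for C8-C4 and 2.37 Å for C9-C8 and 1.60 Å for C2-C4 at the transition state of channel 2. A word on the measure of progress: the bond orders are of Wiberg's kind, in the IAO basis, at B3LYP-D3(BJ)/def2-SVP on the data set's geometries. Within that ring, C8-C4 is further along than C2-C4 at the transition state of channel 2, and at the transition state of channel 2, C2-C4 is less advanced than C9-C8. Over the whole set, on average the three forming and breaking bonds stand at 47% of their change in bond order at the transition state of channel 2.

Channel 1, again a ring of four reacting atoms, shows lengths of 1.62 Å for C4-O3 and 1.74 Å for C2-C4 and 2.08 Å for C9-O3 at the transition state of channel 1. Here C4-O3 is further along than C2-C4 at the transition state of channel 1, and at the transition state of channel 1, C2-C4 is less advanced than C9-O3. In this ring on average the three forming and breaking bonds stand at 54% of their change in bond order at the transition state of channel 1.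

Side by side, one question at a time. Position: the transition state is central in both channels. How evenly the bonds change: the synchronicity at the transition state of channel 2, 0.66, is smaller than that at the transition state of channel 1, 0.80. The product sides: the reaction energy in electronic energy at B3LYP-D3/TZVP in the gas phase (between the molecules of the two sides, each as the data set optimised it on its own) on channel 1, 7.0 kcal/mol, is lower than that on channel 2, 16.6 kcal/mol.

Verdict of the calculation: channel 1 has the lower barrier of the two channels told here. The number to remember: the barrier in electronic energy at B3LYP-D3/TZVP in the gas phase (above the reactant as the data set optimised it on its own) of channel 2 lies 20.0 kcal/mol above that of channel 1.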